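Question: for `[CH2:5]=[CH2:2].NO[C:4](N)([OH:7])[CH3:3]>>NO[C:4](N)=[O:7].[CH3:5][CH2:2][CH3:3]`, describe the transition state bond by bond and give the energetics of the step.

How far has each of the four forming and breaking bonds come at the saddle point where the methyl group and the hydroxyl hydrogen of one molecule are both handed to ethene?

The reactants are ethene, `[CH2:5]=[CH2:2]`, and `NO[C:4](N)([OH:7])[CH3:3]`. In the second molecule C4 carries four substituents: the methyl carbon C3, the hydroxyl oxygen O7 with its hydrogen H7, an amino group and an aminooxy group. The products are `NO[C:4](N)=[O:7]` and propane, `[CH3:5][CH2:2][CH3:3]`. Comparing the two sides, C2-C3 forms and C5-H7 forms, while C3-C4 breaks and H7-O7 breaks. C4-O7 rises to a double bond, and C2-C5 drops to a single bond. The six reacting atoms C2, C5, H7, O7, C4 and C3 close a ring of six atoms at the transition state. The amino and aminooxy groups stay on C4 on both sides.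

The RGD1 data set gives the saddle point and the energies: electronic energies at B3LYP-D3/TZVP in the gas phase, each side as the set optimised it, each molecule on its own. Ours, on the set's geometries, are the bond orders (Wiberg, IAO basis) and the IAO charges, at B3LYP-D3(BJ)/def2-SVP. The set assigned the saddle point to this reaction with a trained classifier, and it reports no path followed from it at a DFT level.

What are the four distances in that ring? The optimised saddle point has lengths of 1.51 Å for C5-H7 and 2.44 Å for C2-C3 and 1.12 Å for H7-O7 and 2.54 Å for C3-C4 at the transition state. What share of its change does each bond show? For the two breaking bonds, C3-C4 stands at 76% of its change in bond order, and H7-O7 stands at 36% of its change in bond order. For the two new bonds, C2-C3 stands at 36% of its change in bond order, and C5-H7 stands at 29% of its change in bond order. Setting the methyl carbon's two bonds side by side, at the transition state, C2-C3 is less advanced than C3-C4. For the two bonds of the hydroxyl-bearing molecule that break, at the transition state, H7-O7 is less advanced than C3-C4. What of the ring as a whole? Here on average the four forming and breaking bonds stand at 44% of their change in bond order at the transition state, and the transition state is central.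

How high is the barrier? The calculation finds a barrier above the separate reactants that comes to 73.4 kcal/mol. How do the two sides compare? The step has a reaction energy that comes to -33.1 kcal/mol. The way back has a reverse barrier above the separate products that comes to 106.5 kcal/mol.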